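`COC(=O)[C:5](C(C)=O)=[N+:9]=[N-:7].C[C:3]#[C:4]c1ccoc1`

We have two bonds to make, C5-C3 and N7-C4, and here is what they join: `COC(=O)[C:5](C(C)=O)=[N+:9]=[N-:7].C[C:3]#[C:4]c1ccoc1>>COC(=O)[C@@:5]1(C(C)=O)[N:9]=[N:7][C:4](c2ccoc2)=[C:3]1C`. On the left, `COC(=O)[C:5](=[N+:9]=[N-:7])C(C)=O` carries the ester group and the acetyl group on C5, with N9 bonded to C5 and N7 at the end of the chain. N9 carries a formal positive charge and N7 a formal negative one, and in the product as drawn both are neutral. The partner `C[C:3]#[C:4]c1ccoc1` brings the triple bond C3-C4, with a methyl group on C3 and a furan ring on C4. Nothing has to break outright. C5-N9 drops to a single bond. C3-C4 stands as a double bond in `COC(=O)[C@@:5]1(C(C)=O)[N:9]=[N:7][C:4](c2ccoc2)=[C:3]1C`, where C5, N9, N7, C4 and C3 make up a ring of five atoms. Read around that ring: C5 joins N9, N9 joins N7, N7 joins C4, C4 joins C3, and C3 closes back to C5. The methyl group stays on C3 and the furan ring stays on C4. C5 now has four neighbours: the ester carbon, the acetyl carbon, N9 and C3.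

As drawn, from left to right, this step is a 1,3-dipolar cycloaddition of a diazo compound to an alkyne.

We want three things from the path, and we put each as a question when we reach it. We fix our terms at the start. By bond order is meant the Wiberg bond order in the IAO basis, by charge the IAO charge. Unless something else is named, barriers are counted from the complex of the two partners and given in electronic energy, in the gas phase, at B3LYP-D3(BJ)/def2-SVP.

Now we keep our eyes on two pairs of atoms, C5 with C3 and N7 with C4, and walk from the reactant end. 26% of the way along the stretch of the path in which the bonds change, the electronic energy at B3LYP-D3(BJ)/def2-SVP in the gas phase lies 26.7 kcal/mol above the complex of the two partners; C5-C3 measures 2.42 Å (bond order 0.17), N7-C4 measures 2.24 Å (0.22).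

We stay with the same four atoms and walk on. Where along this stretch does the transition state lie? The transition state lies at 36% of the stretch of the path in which the bonds change. How far have the two forming bonds come in bond order at that saddle point? The two forming bonds have made 29% of their change in bond order at the transition state, on average: by that measure (under 40% early, over 60% late) it is early; where it lies on the way, in per cent of the stretch, is another measure. And how high does the saddle point stand? The calculation gives a barrier that comes to 27.8 kcal/mol above the complex of the two partners, in electronic energy at B3LYP-D3(BJ)/def2-SVP in the gas phase. Beside that figure stands a barrier that comes to 29.8 kcal/mol above the complex of the two partners, in electronic energy at ωB97M-V/def2-TZVP//B3LYP-D3(BJ)/def2-SVP in the gas phase. Along the path the bonds change in one stage.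

Past the saddle point we return to C5 and C3, and to N7 and C4, the atoms of the two new bonds. 77% of the way along the stretch of the path in which the bonds change, the electronic energy at B3LYP-D3(BJ)/def2-SVP in the gas phase lies 2.7 kcal/mol above the complex of the two partners; C5-C3 measures 1.82 Å (bond order 0.78), N7-C4 measures 1.71 Å (0.85). At 77% of that stretch the path is not yet at its end: the energy there lies 34.9 kcal/mol above the minimum at the product end of the path. The step as a whole has a reaction energy that comes to -32.2 kcal/mol between the minima at the two ends of the path, in electronic energy at B3LYP-D3(BJ)/def2-SVP in the gas phase.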